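Let's begin at the reactant end of the path, where every bond is still as drawn on the left of this scheme: `C[C:4]#[N+:7][O-:8].C[CH:2]=[O:1]>>C[C:4]1=[N:7][O:8][C@@H:2](C)[O:1]1`. You have two molecules in front of you. One is `C[C:4]#[N+:7][O-:8]`: C4 carries a methyl group and a triple bond to N7, N7 carries the formal positive charge, and O8, bonded to N7, carries the formal negative charge. The other is `C[CH:2]=[O:1]`: C2 carries a methyl group and a hydrogen, and a double bond joins it to O1.

The step drawn here, read from left to right, is a 1,3-dipolar cycloaddition of a nitrile oxide to a carbonyl group.

Now read the right-hand side of the scheme atom by atom. C4 keeps its methyl group and is double-bonded to N7, N7 is bonded to O8, O8 is bonded to C2, and C2 is bonded to O1, which is bonded back to C4. That makes a ring of five atoms. C4-O1 and O8-C2 are the two new bonds. The double bond O1-C2 drops to a single bond. C4-N7, triple on the left, is drawn double on the right. The formal charges on N7 and O8 are gone on that side, and C2 now has four different neighbours: O1, O8, its methyl group and its hydrogen.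

You need two conventions for the path itself. Unless something else is named, barriers are counted from the complex of the two partners and given in electronic energy, in the gas phase, at B3LYP-D3(BJ)/def2-SVP. Also, by bond order is meant the Wiberg bond order in the IAO basis.

Now keep your eye on two pairs of atoms, C4 with O1 and O8 with C2. 24% into the stretch of the path in which the bonds change, the electronic energy at B3LYP-D3(BJ)/def2-SVP in the gas phase stands at 13.4 kcal/mol above the complex of the two partners; C4-O1 is 2.20 Å long (bond order 0.11), O8-C2 is 2.26 Å long (0.16).

Where does the transition state lie? The transition state comes at 43% of the stretch of the path in which the bonds change.

And how much of their change in bond order do the two forming bonds show at that saddle point? At the transition state the two forming bonds stand, on average, at 31% of their change in bond order; under 40% counts as early and over 60% as late, so it is early; the per cent of the stretch measures something else, the place on the way.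

How high does the saddle point stand? The climb comes out as a 17.1 kcal/mol barrier in electronic energy above the complex of the two partners at B3LYP-D3(BJ)/def2-SVP in the gas phase. Beside it stands a 16.5 kcal/mol barrier in electronic energy above the complex of the two partners at ωB97M-V/def2-TZVP//B3LYP-D3(BJ)/def2-SVP in the gas phase. The path has a single stage.

Now look at the other side of the saddle point, at C4-O1 and O8-C2 once again. 99% into the stretch of the path in which the bonds change, the electronic energy at B3LYP-D3(BJ)/def2-SVP in the gas phase stands at 23.7 kcal/mol below the complex of the two partners; C4-O1 is 1.40 Å long (bond order 1.00), O8-C2 is 1.53 Å long (0.88). The path goes on beyond the point at 99% of that stretch: the energy there is still 3.1 kcal/mol above the minimum at the product end of the path. Across the step you have a reaction energy that comes to -26.8 kcal/mol in electronic energy between the minima at the two ends of the path at B3LYP-D3(BJ)/def2-SVP in the gas phase. On the same geometries the more reliable ωB97M-V/def2-TZVP gives this step a reaction energy of -35.9 kcal/mol.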